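A methyl group and a trifluoroacetyl group sit on the two nitrogens of the first molecule, and a methyl group and a formyl group sit on the two alkene carbons of the second: `C[N+:8](=[CH2:9])[N-:2]C(=O)C(F)(F)F.C/[CH:4]=[CH:5]\C=O>>C[N:8]1[CH2:9][C@@H:5](C=O)[C@@H:4](C)[N:2]1C(=O)C(F)(F)F`.

As drawn, from left to right, this step is a 1,3-dipolar cycloaddition of an azomethine imine to an alkene.

Which atom carries what in the dipole `[CH2:9]=[N+:8](C)[N-:2]C(=O)C(F)(F)F`? N8 holds the methyl group and the formal positive charge, and its double bond runs to C9, a methylene end. N2 holds the trifluoroacetyl group and the formal negative charge, and the carbonyl carbon of that group is the atom bonded to N2.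

And in the alkene `C/[CH:4]=[CH:5]\C=O`? C4 holds the methyl group and C5 the formyl group. Each of the two carbons also bears one hydrogen, and the methyl and formyl groups are drawn on the same side of the C5-C4 double bond.

What is new on the product side? The product `C[C@@H:4]1[C@H:5](C=O)[CH2:9][N:8](C)[N:2]1C(=O)C(F)(F)F` is one neutral molecule built on a five-membered ring. C9-C5 forms, joining the methylene end to the carbon with the formyl group. N2-C4 forms, joining the acylated nitrogen to the carbon with the methyl group.

What is gone? C9-N8 drops to a single bond, and C5-C4 drops to a single bond. The formal charges on N8 and N2 are gone as well.

What do the former alkene carbons become? C4 and C5 are both stereocentres as drawn.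

In this class two molecules become one; the level is B3LYP-D3(BJ)/def2-SVP in the gas phase, for geometries and harmonic frequencies too; both reaction energies are taken between the separate, relaxed molecules of the two sides, the reactant side's energy being taken off the product side's. The electronic reaction energy of this step, -39.1 kcal/mol, becomes -34.7 kcal/mol with zero-point energy: the correction amounts to +4.4 kcal/mol. The correction is a change in zero-point energy, the energy that every vibration keeps even at absolute zero: one molecule made from two has more vibrations than the two had together. For the 22,029 computed steps of whatever class in which two molecules become one, the largest with 28 non-hydrogen atoms, the correction has a median of +4.5 kcal/mol, and four in five lie between +3.4 kcal/mol and +5.6 kcal/mol; where no class is known, add 4.5 kcal/mol to the electronic reaction energy and keep a margin of 1.1 kcal/mol. That count is mostly of cycloadditions, though, and a whole class of any kind can lie outside its margin. In this class by itself 238 steps are counted: a median correction of +4.7 kcal/mol, with four in five from +4.3 kcal/mol to +5.1 kcal/mol; this step lies inside that range. The class's rule gives a further step's reaction energy with zero-point energy as its electronic reaction energy plus 4.7 kcal/mol, give or take 0.4 kcal/mol (how far that range reaches from its median); both margins are on the correction between the two kinds of energy, neither on the level's own error. The coarser rule, worked on this step, gives -34.6 kcal/mol where the calculation has -34.7 kcal/mol: 0.1 kcal/mol apart, inside the coarser rule's margin of 1.1 kcal/mol. The class's rule, worked likewise: -39.1 kcal/mol plus 4.7 kcal/mol gives -34.4 kcal/mol, 0.3 kcal/mol from the computed -34.7 kcal/mol, inside the class's margin of 0.4 kcal/mol; the nearer estimate is the coarser one.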